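A: Start with the two reactants as drawn, `O=[S:8]1(=O)[CH2:4][C:2](F)=[CH:3][C@H:7]1c1ccccc1` and `O=[S:8]1(=O)[CH2:4][C:2](C(F)F)=[CH:3][C@H:7]1c1ccccc1`. Both are five-membered rings bearing a phenyl group. That phenyl group sits on C7, S8 holds two oxygens, and a double bond joins C2 and C3.

B: What differs between them?

A: One group on C2: fluoro in one member, difluoromethyl in the other.

B: Where does C2 stand relative to the reacting bonds?

A: C4-S8 and C7-S8 both break, and sulfur dioxide leaves. C2 keeps all its neighbours and stands next to C4. C4-C2 rises to a double bond, C2-C3 drops to a single bond, and C3-C7 rises to a double bond.

B: What would one expect from the structures?

A: The forecaster reasoned that a group away from the breaking bonds would reach the barrier only at second hand, through the partial double bond developing between C2 and C4. The forecaster judged fluoro to be a strong acceptor and a weak donor. The difluoromethyl group should be a somewhat weaker acceptor with no lone pair to donate. The forecaster expected a marginally lower barrier for the fluoro member, and it expected the two barriers to be effectively the same. Unless something else is named, an energy here is an electronic energy at ωB97M-V/def2-TZVP on geometries from B3LYP-D3(BJ)/def2-SVP in the gas phase, and a barrier is counted from the reactant at its lowest located minimum. As for the two barriers, the blind forecast that the two barriers would come out about the same does not hold: the barrier in electronic energy above the reactant at its lowest located minimum at ωB97M-V/def2-TZVP//B3LYP-D3(BJ)/def2-SVP in the gas phase for the difluoromethyl member, 34.4 kcal/mol, is higher than that for the fluoro member, 32.8 kcal/mol.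

B: How wide is the gap?

A: In the calculation, the barrier in electronic energy above the reactant at its lowest located minimum at ωB97M-V/def2-TZVP//B3LYP-D3(BJ)/def2-SVP in the gas phase of the fluoro member lies 1.6 kcal/mol below that of the difluoromethyl member. The blind forecast of 0.6 kcal/mol for the gap between the two barriers in electronic energy above the reactant at its lowest located minimum at ωB97M-V/def2-TZVP//B3LYP-D3(BJ)/def2-SVP in the gas phase came out 1.0 kcal/mol too small.

B: Now the transition states. Which bond stands beside the varied group?

A: That is C4-S8. The saddle points show C4-S8 measuring 2.17 Å at the transition state of the fluoro member and C4-S8 measuring 2.20 Å at the transition state of the difluoromethyl member.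

B: And C7-S8, at the phenyl end?

A: The optimised structures have C7-S8 measuring 2.50 Å at the transition state of the fluoro member and C7-S8 measuring 2.53 Å at the transition state of the difluoromethyl member.

B: How far has each bond come?

A: The bond orders are of Wiberg's kind, in the IAO basis, at B3LYP-D3(BJ)/def2-SVP. On that measure, the two members are about the same in the share of its change in bond order that C4-S8 has made and the share of its change in bond order that C7-S8 has made, all at the transition state, and the transition state is central in both members.

B: Where does the step end?

A: For the products, the reaction energy in electronic energy between the separate, relaxed molecules of the two sides at ωB97M-V/def2-TZVP//B3LYP-D3(BJ)/def2-SVP in the gas phase for the difluoromethyl member, 18.5 kcal/mol, is higher than that for the fluoro member, 15.9 kcal/mol.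

B: And the barriers at the level of the geometries?

A: The barrier in electronic energy above the reactant at its lowest located minimum at B3LYP-D3(BJ)/def2-SVP in the gas phase for the difluoromethyl member, 19.0 kcal/mol, is higher than that for the fluoro member, 17.7 kcal/mol.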